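In `C[n:4]1[n:7][c:9](-c2ccco2)[o:2][c:8]1=O>>C[N-:4][N+:7]#[C:9]c1ccco1.O=[C:8]=[O:2]`, the bonds that have to break are C9-O2 and N4-C8. The step drawn here, read from left to right, is a loss of carbon dioxide from a 1,3,4-oxadiazol-2(3H)-one to a nitrile imine. The reactant `C[n:4]1[n:7][c:9](-c2ccco2)[o:2][c:8]1=O` is a five-membered ring that runs N4, N7, C9, O2, C8 and back to N4. C8 carries a carbonyl oxygen outside the ring and is bonded to N4 and O2. N4 carries a methyl group, and C9 carries a furan ring, attached through the furan carbon next to the furan oxygen. C8 and O2 leave as carbon dioxide, `O=[C:8]=[O:2]`, where C8-O2 rises to a double bond beside the carbonyl bond that C8 already had. The other product, `C[N-:4][N+:7]#[C:9]c1ccco1`, is an open chain in which N4 bears a formal negative charge and N7 a formal positive charge, and C9-N7 rises to a triple bond. Every barrier here is an electronic energy at B3LYP-D3(BJ)/def2-SVP; the zero of every barrier is the reactant at its lowest located minimum; every structure stays as optimised in the gas phase; a solvent model changes the energy alone. This step's barrier stands at 51.6 kcal/mol in the gas phase and at 46.5 kcal/mol in a conductor-like polarizable continuum model of acetonitrile; that makes a shift of -5.1 kcal/mol. In the class as counted, 111 steps, eight of ten shifts lie from -5.4 kcal/mol to -2.7 kcal/mol, around a median of -4.0 kcal/mol; this step, itself counted, lies within that span. Should a further step of the class come up, the barrier in the conductor-like model of acetonitrile is estimated as the one in the gas phase less 4.0 kcal/mol; that estimate has a margin of 1.4 kcal/mol, the farthest that the span runs from its median; the margin tells how well the one medium's barrier can stand in for the other's, nothing on the continuum model's accuracy. With this step's own numbers the rule reads 51.6 kcal/mol less 4.0 kcal/mol, or 47.6 kcal/mol; the barrier computed in the conductor-like model of acetonitrile is 46.5 kcal/mol, so that 1.1 kcal/mol lies between the two, inside the margin; the barrier in the gas phase, left as it is, lies 5.1 kcal/mol from the value computed in the conductor-like model of acetonitrile.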